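`C[C:9](C)=[N+:8]=[N-:3].C1COC(C[C:2]#[CH:7])O1`

Notes to self on this one, structures in view. The diazo carbon C9 carries two methyl groups and has no hydrogen on it. It is double-bonded to N8, and N8 is double-bonded to the terminal nitrogen N3, with the formal charges drawn as plus on N8 and minus on N3. In the other partner the triple bond runs between C2 and C7. C7 is the terminal alkyne carbon and holds one hydrogen. C2 holds a methylene group, and that methylene is joined to a ring carbon. The ring has five atoms, two of them oxygen, and both oxygens are bonded to that ring carbon.

The step as drawn: `C[C:9](C)=[N+:8]=[N-:3].C1COC(C[C:2]#[CH:7])O1>>C[C:9]1(C)[N:8]=[N:3][C:2](CC2OCCO2)=[CH:7]1`

The step drawn here, read from left to right, is a 1,3-dipolar cycloaddition of a diazo compound to an alkyne.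

Reading the two sides across, each end of the three-atom chain C9, N8, N3 picks up one alkyne carbon. C9 takes the terminal one, C7, and N3 takes C2, the carbon bearing the methylene. Two bonds form, C9-C7 and N3-C2, and a new ring closes through C9, N8, N3, C2 and C7. C9-N8 drops to a single bond. C7-C2 is drawn triple on the left and double on the right. The two methyl groups stay on C9, which now has four single bonds. The ring with the two oxygens is drawn the same on both sides. Position of the transition state on the path, height of the barrier and energy of the whole step are what the drawing leaves open.

Now the path. Unless the sentence names something else, read every energy as electronic energy at B3LYP-D3(BJ)/def2-SVP in the gas phase and every barrier as measured from the complex of the two partners. By bond order is meant the Wiberg bond order in the IAO basis, by charge the IAO charge.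

Where does the transition state lie? The transition state comes at 29% of the stretch of the path in which the bonds change. The atoms to look at there are C9, C7, N3 and C2: 29% of the way along the stretch of the path in which the bonds change, the electronic energy at B3LYP-D3(BJ)/def2-SVP in the gas phase lies 14.3 kcal/mol above the complex of the two partners; C9-C7 measures 2.24 Å (bond order 0.28), N3-C2 measures 2.39 Å (0.22).

How high is the climb? It comes out as a barrier that comes to 14.3 kcal/mol above the complex of the two partners, in electronic energy at B3LYP-D3(BJ)/def2-SVP in the gas phase. Beside it stands a barrier that comes to 15.4 kcal/mol above the complex of the two partners, in electronic energy at ωB97M-V/def2-TZVP//B3LYP-D3(BJ)/def2-SVP in the gas phase.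

How far have the forming bonds come at the transition state? The two forming bonds have made 24% of their change in bond order at the transition state, on average: by that measure (under 40% early, over 60% late) it is early; where it lies on the way, in per cent of the stretch, is another measure.

Turn to C9-C7 and N3-C2 once more: 97% of the way along the stretch of the path in which the bonds change, the electronic energy at B3LYP-D3(BJ)/def2-SVP in the gas phase lies 37.9 kcal/mol below the complex of the two partners; C9-C7 measures 1.55 Å (bond order 0.98), N3-C2 measures 1.60 Å (0.95).

The path goes on beyond the point at 97% of that stretch: the energy there is still 15.1 kcal/mol above the minimum at the product end of the path. The calculation gives a reaction energy that comes to -53.0 kcal/mol between the minima at the two ends of the path, in electronic energy at B3LYP-D3(BJ)/def2-SVP in the gas phase.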